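I begin with what the forecaster had. It could see the drawing and the labels. It could see which bonds change, and it knew the level and the medium. It had no number from the calculation: no energy, no length, no bond order. I take the same drawing and read it slowly.

`C[C:4]1=[CH:6][CH2:5][S:8](=O)(=O)[CH2:7][CH:1]=[CH:9]1>>C/[C:4]([CH:6]=[CH2:5])=[CH:9]/[CH:1]=[CH2:7].O=[S:8]=O`

As drawn, from left to right, this step is a cheletropic loss of sulfur dioxide from a 2,7-dihydrothiepine 1,1-dioxide to a hexa-1,3,5-triene whose middle double bond is cis along the chain.

I walk round the ring. It has seven atoms. S8 carries two oxygens and sits between two methylene carbons. Those are C5 and C7. Going on from C5, I pass C6, C4, C9 and C1, and C1 closes back to C7 through its own single bond. The methyl group sits on C4. C4 is bonded to neither C5 nor C7. Two bonds break: C5-S8 and C7-S8. Sulfur leaves with both its oxygens. C5 and C7 end up as the methylene ends of the chain. As drawn, C5-C6, C4-C9 and C1-C7 rise to double bonds, and C6-C4 and C9-C1 drop to single bonds. That much I can commit to from the structures alone.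

Now the forecast. The forecaster reasoned that the product side would be strongly favourable. It inferred that the bonds would then need no stretch close to complete separation. It concluded that the transition state should be central. The forecaster thought that the methyl group on C4 would hardly tell C5 from C7. It expected the two breaking bonds to have nearly equal lengths, with C7-S8 perhaps marginally the longer. The forecaster argued that a seven-membered ring would give a larger conjugated system and a better product than a five-membered ring. It concluded that the barrier should be lower than for the five-membered case.

Now the saddle point itself. The calculation locates one with a single imaginary frequency of 263i cm-1. I take the bonds one at a time, starting with C5-S8. The optimised structures have C5-S8 at 1.85 Å at the reactant end of the path and C5-S8 at 2.50 Å at the transition state. The forecast of 2.35 Å for C5-S8 was 0.15 Å too short, which counts as a hit.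

Then the other side. Here the path opens with C7-S8 at 1.85 Å at the reactant end of the path and arrives at C7-S8 at 2.24 Å at the transition state. The forecast of 2.38 Å for C7-S8 was 0.14 Å too long, which counts as a hit.

I set the two side by side. C5-S8 at the transition state, 2.50 Å, is longer than C7-S8, 2.24 Å. The forecaster's tentative guess that C7-S8 would be marginally the longer does not hold. Next, the motion at the saddle point. C5-S8 makes up 38% of the stretching of the two breaking bonds in the imaginary mode, and C7-S8 makes up 62% of the stretching of the two breaking bonds in the imaginary mode.

Lengths alone leave me short of a measure of progress, so I fix one. Here by bond order is meant the Wiberg bond order in the IAO basis, by charge the IAO charge, at B3LYP-D3(BJ)/def2-SVP. The breaking bonds carry a bond order of 0.21 for C5-S8 at the transition state and a bond order of 0.35 for C7-S8. The carbon chain shows a bond order of 1.59 for C5-C6, a bond order of 1.47 for C4-C9 and a bond order of 1.44 for C1-C7. Its other two bonds stand at a bond order of 1.28 for C6-C4 and a bond order of 1.37 for C9-C1.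

What about sulfur? The calculation has S8 with a charge of 1.91 e at the reactant end of the path, and then S8 with a charge of 1.48 e at the transition state.

Now, how far have the bonds come? C5-S8 has made 72% of its change in bond order, and C7-S8 has made 56% of its change in bond order. At the transition state, C7-S8 is less advanced than C5-S8. The two breaking bonds have made 64% of their change in bond order on average at the transition state. The structure also has a synchronicity of 0.87 at the transition state. The blind forecast that the transition state would be central does not hold: the saddle point is late.

One question remains: how high is the climb? I fix the convention. Here barriers are counted from the reactant at its lowest located minimum; unless something else is named they are given in free energy (harmonic, 1 atm), in the gas phase, at B3LYP-D3(BJ)/def2-TZVP//B3LYP-D3(BJ)/def2-SVP. In the calculation, the barrier in free energy (harmonic, 1 atm) above the reactant at its lowest located minimum in the gas phase, always with the saddle point and the minima on both sides as optimised at B3LYP-D3(BJ)/def2-SVP, comes to 16.8 kcal/mol at B3LYP-D3(BJ)/def2-SVP, 28.9 kcal/mol at M06-2X/6-31G(d), 25.2 kcal/mol at PBE0-D3(BJ)/def2-SVP, 33.9 kcal/mol at ωB97M-V/def2-TZVP and 21.7 kcal/mol at B3LYP-D3(BJ)/def2-TZVP. The blind forecast of 26.0 kcal/mol for the barrier in free energy (harmonic, 1 atm) above the reactant at its lowest located minimum at B3LYP-D3(BJ)/def2-TZVP//B3LYP-D3(BJ)/def2-SVP in the gas phase was 4.3 kcal/mol too high.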